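Which bonds have to be made and broken, by atom label, in the step `[CH:8]#[N+:3][S-:2].CCS(=O)(=O)[C:5]#[N:9]>>CCS(=O)(=O)[c:5]1[s:2][n:3][cH:8][n:9]1`, and what does each molecule on its two sides look like?

The step drawn here, read from left to right, is a 1,3-dipolar cycloaddition of a nitrile sulfide to a nitrile.

The two bonds to be made are C8-N9 and S2-C5, and the atoms of every old bond stay joined on the product side, so the drawing shows nothing broken outright. C8-N3 is a triple bond on the left and a ring bond on the right, and N9-C5 is drawn the same way. The nitrile sulfide `[CH:8]#[N+:3][S-:2]` is a chain of three heavy atoms: C8 carries one hydrogen and the triple bond to N3, N3 carries the formal positive charge, and S2, at the far end, carries the formal negative charge. The nitrile `CCS(=O)(=O)[C:5]#[N:9]` is a cyano group, C5 triple-bonded to N9, with an ethylsulfonyl group on C5. The product `CCS(=O)(=O)[c:5]1[n:9][cH:8][n:3][s:2]1` is a neutral five-membered ring of S2, N3, C8, N9 and C5, with both formal charges gone. In this ring C8 bears its hydrogen and is bonded to N3 and N9, while C5 bears the ethylsulfonyl group and is bonded to S2 and N9.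

The geometries come from B3LYP-D3(BJ)/def2-SVP and stay the same at both levels; electronic energies in the gas phase are used throughout; by reaction energy is meant the difference between the separate, relaxed molecules of the two sides.

The reaction energy of this step is -64.2 kcal/mol at B3LYP-D3(BJ)/def2-SVP, -61.5 kcal/mol at B3LYP-D3(BJ)/def2-TZVP, a shift of +2.7 kcal/mol.

Over 61 counted steps of this class, the shift has its median at +3.3 kcal/mol; +2.6 kcal/mol to +4.0 kcal/mol holds eight of ten; this step is among those counted and lies inside that span.

For a further step in this class, add 3.3 kcal/mol to the value at B3LYP-D3(BJ)/def2-SVP, and the result estimates that step's reaction energy at B3LYP-D3(BJ)/def2-TZVP, give or take 0.7 kcal/mol, as far as that span reaches from the median; such a margin covers the move from one level to the other and says nothing of the error left at the second.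

For this step the rule yields -64.2 kcal/mol plus 3.3 kcal/mol, that is -60.9 kcal/mol; the value computed at B3LYP-D3(BJ)/def2-TZVP is -61.5 kcal/mol; the difference, 0.6 kcal/mol, is inside the margin.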